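Look at the drawing, and begin with the groups that sit on or next to the reacting atoms: `CC(=O)[C:6]#[N+:4][O-:8].C/[CH:9]=[CH:7]/C=O>>CC(=O)[C:6]1=[N:4][O:8][C@H:9](C)[C@H:7]1C=O`. As drawn, from left to right, this step is a 1,3-dipolar cycloaddition of a nitrile oxide to an alkene. What sits on C6? An acetyl group: a carbonyl carbon with a methyl group on it, and that carbonyl carbon is bonded directly to C6. C6 carries no other substituent, and its remaining bonds run to N4 as a triple bond. N4 carries a formal positive charge. O8, joined to N4 by a single bond, carries a formal negative charge. You can read C6, N4 and O8 as a chain of three atoms, with C6 and O8 at its ends.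

Now the alkene. What does each end of its double bond bear? C9 bears a methyl group and one hydrogen. C7 bears one hydrogen and a formyl group, whose carbonyl carbon is bonded directly to C7. The methyl and formyl groups are drawn trans across the double bond.

Which atoms meet? C6 meets C7, and O8 meets C9. Two bonds form, C6-C7 and O8-C9. C6-N4 drops to a double bond, and C7-C9 drops to a single bond.

The product carries no formal charges, and it holds a new five-membered ring made of C6, N4, O8, C9 and C7. In that ring C6 bears the acetyl group and a double bond to N4, C7 bears the formyl group and one hydrogen, and C9 bears the methyl group and one hydrogen. C7 and C9 are both drawn as stereocentres.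

Electronic energies in the gas phase, barriers from the separated molecules; both levels on geometries from B3LYP-D3(BJ)/def2-SVP. This step's barrier is 13.4 kcal/mol at M06-2X/def2-TZVP and 10.3 kcal/mol at ωB97M-V/def2-TZVP: it moves by -3.1 kcal/mol. Its class, 1,453 steps computed alike, has a median of -3.1 kcal/mol for that change, with eight of ten from -3.7 kcal/mol to -2.2 kcal/mol: this step lies inside that span. A next step of this class computed alike: its barrier at M06-2X/def2-TZVP plus the class's median, give or take 0.9 kcal/mol, is what to expect at ωB97M-V/def2-TZVP: it held in eight of ten or more of these steps. On this step itself 13.4 kcal/mol with the median added gives 10.3 kcal/mol, 0.0 kcal/mol from the 10.3 kcal/mol at ωB97M-V/def2-TZVP: within that allowance.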